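The bonds to be made and broken can be read by their atom labels from `COC(=O)C[N+:9](=[CH2:2])[O-:4].C[C:5]#[CH:3]>>COC(=O)C[N:9]1[CH2:2][CH:3]=[C:5](C)[O:4]1`. The step drawn here, read from left to right, is a 1,3-dipolar cycloaddition of a nitrone to an alkyne.

Two bonds form: C2-C3 joins a carbon of the nitrone to a carbon of the alkyne, and O4-C5 joins the nitrone's oxygen to the other alkyne carbon. No bond breaks outright. Three bonds already in place are touched instead. C2-N9 drops to a single bond. C3-C5 goes from the triple bond of the alkyne to the double bond of the product. N9-O4 is drawn as a single bond on both sides of the arrow, and the drawing alone gives it no change.

Now the two molecules, one at a time. The nitrone `[CH2:2]=[N+:9]([O-:4])CC(=O)OC` has N9 in the middle of its reacting part, with a formal positive charge, and O4 bonded to it with a formal negative charge. C2 is a plain methylene end, double-bonded to N9 and carrying two hydrogens. N9 has one further group: a methylene that leads on to a methyl ester group, so the ester is joined to N9 through that one carbon and stands on neither C2 nor O4. The alkyne `[CH:3]#[C:5]C` is propyne. Its two reacting carbons differ: C3 is the terminal carbon and carries a hydrogen, while C5 carries a methyl group.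

The way the labels pair up puts the terminal carbon C3 on the methylene end C2, and the methyl-bearing carbon C5 on the oxygen O4. At the saddle point the reacting atoms form a ring of five atoms: C2, C3, C5, O4 and N9.

The product `COC(=O)C[N:9]1[CH2:2][CH:3]=[C:5](C)[O:4]1` is a neutral five-membered ring that runs N9, C2, C3, C5, O4 and back to N9. In it, C3 and C5 share the double bond, C5 holds the methyl group and is bonded to O4, C3 keeps its hydrogen, C2 is a ring methylene, and N9 still bears the side chain with the ester.

A bond's progress is the share made of its change in Wiberg bond order from end to end of the path; the energies, electronic, in the gas phase, at B3LYP-D3(BJ)/def2-SVP, count from the complex of the two partners. 12.8 kcal/mol up to the saddle point, -47.3 kcal/mol from end to end of the path. The saddle point in numbers: C2-C3 2.18 Å (bond order 0.35) and O4-C5 2.20 Å (bond order 0.27). On the mean the two forming bonds have come 29% of their way at the saddle point; the 223 steps of its class computed alike show a median of 31%, eight of ten between 28% and 33%: this step lies at the lower edge of that span, within a point of its end. Cut in two at their median reaction energy, -43.3 kcal/mol, these steps part so: the more downhill half has its saddle points at a median of 29%, the other half at 32%: in this class the bonds have come less far at the saddle points of the more downhill steps; this step is of the more downhill half. Three classes, computed alike and ordered by their median reaction energies, each with that median and, behind it, the median of how far the bonds have come at its saddle points: this step's own class, 223 steps: -43.3 kcal/mol, 31%; 120 steps of the kind a propargyl Claisen-type [3,3]-sigmatropic rearrangement to an allene: -24.9 kcal/mol, 38%; 44 steps of the kind a loss of carbon dioxide from a 1,3,4-oxathiazol-2-one to a nitrile sulfide: +8.6 kcal/mol, 62%. On a next step of this step's class allow for 3 points to either side of the class's median: eight of ten or more of its steps lie within that; less far the more downhill that next step is.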